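Notes to self on the azide plus bromoalkyne cycloaddition, `N#CC[N:7]=[N+:4]=[N-:9].Br[C:3]#[CH:1]>>N#CC[n:7]1[n:4][n:9][cH:1][c:3]1Br`. Reading the drawn structures: the azide `N#CC[N:7]=[N+:4]=[N-:9]` carries a cyanomethyl group on N7; the methylene sits directly on this reacting nitrogen, with the cyano group one carbon further out. N4 is the central nitrogen with the formal positive charge, and N9 is the terminal nitrogen with the formal negative charge. In the alkyne `[CH:1]#[C:3]Br`, the bromine sits on C3 and C1 bears only a hydrogen.

The product `N#CC[n:7]1[n:4][n:9][cH:1][c:3]1Br` is a triazole. Two bonds form: N7-C3 is a new bond and N9-C1 is a new bond. That puts the bromine-bearing carbon next to the substituted nitrogen in the product ring. At the saddle point the reacting atoms N7, N4, N9, C1 and C3 form a ring of five atoms.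

The saddle point and the minima on both sides were optimised at B3LYP-D3(BJ)/def2-SVP in the gas phase; every other level named below is a single point on those structures. Convention for everything below: unless something else is named, an energy here is an electronic energy at B3LYP-D3(BJ)/def2-SVP in the gas phase, and a barrier is counted from the separated molecules.

What I want to remember: how much does the barrier of this one step depend on the level named with it? What does a change of basis set alone do, and what does a change of both?

Shifts before absolute values. With the basis set changed, going from B3LYP-D3(BJ)/def2-SVP to B3LYP-D3(BJ)/def2-TZVP//B3LYP-D3(BJ)/def2-SVP, in electronic energy in the gas phase, raises the barrier, counted from the separated molecules, by 3.5 kcal/mol. With the other level, going from B3LYP-D3(BJ)/def2-SVP to ωB97X-D/def2-TZVP//B3LYP-D3(BJ)/def2-SVP, in electronic energy in the gas phase, raises the barrier, counted from the separated molecules, by 8.2 kcal/mol.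

Now the barriers themselves, same order of levels: on the geometries optimised at B3LYP-D3(BJ)/def2-SVP, the saddle point's and those of the minima on both sides, the barrier in electronic energy above the separated molecules in the gas phase comes to 13.1 kcal/mol at B3LYP-D3(BJ)/def2-SVP, 16.6 kcal/mol at B3LYP-D3(BJ)/def2-TZVP and 21.3 kcal/mol at ωB97X-D/def2-TZVP.

How much energy does closing the ring release? At the geometry's own level the computed result is a reaction energy of -76.7 kcal/mol in electronic energy between the separate, relaxed molecules of the two sides at B3LYP-D3(BJ)/def2-SVP in the gas phase. The next single point yields a reaction energy of -69.2 kcal/mol in electronic energy between the separate, relaxed molecules of the two sides at B3LYP-D3(BJ)/def2-TZVP//B3LYP-D3(BJ)/def2-SVP in the gas phase. For the remaining level the calculation finds a reaction energy of -74.6 kcal/mol in electronic energy between the separate, relaxed molecules of the two sides at ωB97X-D/def2-TZVP//B3LYP-D3(BJ)/def2-SVP in the gas phase.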